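The furan `CO[c:7]1[cH:2][cH:4]o[cH:9]1` carries a methoxy group on C7, which lies between C2 and C9 in the five-membered ring. C9 and C4 are the two carbons next to the ring oxygen. The aldehyde `CC[CH:5]=[O:3]` has an ethyl group on its carbonyl carbon C5, which is doubly bonded to O3.

Which bonds must change to reach `CC[C@@H:5]1[O:3][C@@H:4]2[CH:2]=[C:7](OC)[C@H:9]1O2`? C9-C5 forms and C4-O3 forms. The reacting atoms make a ring of six atoms at the transition state, and its shape is endo.

How high would the climb be, judged from the structures alone? The forecaster reasoned that the furan must give up its cyclic stabilisation on the way up. It reasoned that a carbonyl group should be a poor partner, since its double bond was thought to be strong. The forecaster thought that the methoxy group would help somewhat. For the reaction energy, the forecaster argued that the new single bonds would only just pay back what is given up.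

An energy needs its convention: barriers are counted from the separated molecules; unless something else is named they are given in electronic energy, in the gas phase, at ωB97M-V/def2-TZVP//B3LYP-D3(BJ)/def2-SVP. For this saddle point the calculation gives a barrier of 20.7 kcal/mol in electronic energy above the separated molecules at ωB97M-V/def2-TZVP//B3LYP-D3(BJ)/def2-SVP in the gas phase. The blind forecast of 31.0 kcal/mol for the barrier in electronic energy above the separated molecules at ωB97M-V/def2-TZVP//B3LYP-D3(BJ)/def2-SVP in the gas phase was 10.3 kcal/mol too high. On the energy of the product side, the blind forecast of -3.0 kcal/mol for the reaction energy in electronic energy between the separate, relaxed molecules of the two sides at ωB97M-V/def2-TZVP//B3LYP-D3(BJ)/def2-SVP in the gas phase was 0.7 kcal/mol too high, which counts as a hit.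

What does the kind of energy do to this number? With zero-point energy included, the result is a barrier of 22.8 kcal/mol in electronic energy with zero-point energy above the separated molecules at ωB97M-V/def2-TZVP//B3LYP-D3(BJ)/def2-SVP in the gas phase. The next kind yields a barrier of 21.8 kcal/mol in enthalpy above the separated molecules at ωB97M-V/def2-TZVP//B3LYP-D3(BJ)/def2-SVP in the gas phase.

The free energy of activation is the difference in free energy between the transition state and the chosen starting point, with thermal and entropic terms included. Here it comes out as a barrier of 36.3 kcal/mol in free energy (harmonic, 1 atm) above the separated molecules at ωB97M-V/def2-TZVP//B3LYP-D3(BJ)/def2-SVP in the gas phase. Treating the low modes differently leaves a barrier of 36.5 kcal/mol in free energy (low modes after Grimme, 1 atm) above the separated molecules at ωB97M-V/def2-TZVP//B3LYP-D3(BJ)/def2-SVP in the gas phase. Changing the standard state of the harmonic value leads to a barrier of 34.4 kcal/mol in free energy (harmonic, 1 M) above the separated molecules at ωB97M-V/def2-TZVP//B3LYP-D3(BJ)/def2-SVP in the gas phase.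

From where else can the count start? The two partners form a complex, and from it the same saddle point shows a barrier of 22.4 kcal/mol in electronic energy above the complex of the two partners at ωB97M-V/def2-TZVP//B3LYP-D3(BJ)/def2-SVP in the gas phase. The free energy from that zero is a barrier of 27.1 kcal/mol in free energy (harmonic, 1 atm) above the complex of the two partners at ωB97M-V/def2-TZVP//B3LYP-D3(BJ)/def2-SVP in the gas phase.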